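`C[C:3]([CH3:5])=[C:1](C)[N-:4][N+:9]#[C:2]C1OCCO1`

The reacting atoms form a chain with a group at each end. At one end stands C2, the nitrile carbon, which is triple-bonded to N9 and carries a five-membered ring with two oxygen atoms, attached through the ring carbon between those oxygens. N9 bears a formal positive charge and its neighbour N4 a formal negative charge. N4 is bonded to C1, which bears a methyl group and is double-bonded to C3. At the other end, C3 carries two methyl groups, and one of them, C5, holds H5. The chain from C5 to C2 runs through C3, C1, N4 and N9, six atoms in all. The reaction as drawn is `C[C:3]([CH3:5])=[C:1](C)[N-:4][N+:9]#[C:2]C1OCCO1>>C[C:3](=[CH2:5])/[C:1](C)=[N:4]\[N:9]=[CH:2]\C1OCCO1`.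

The step drawn here, read from left to right, is a [1,6] shift of hydrogen from a methyl group, cis to the dipole on the far carbon of the vinyl group, to the nitrile carbon of an N-vinyl nitrile imine, giving an azine. This shift is one of two rival steps of this nitrile imine, and this calculation does not show it to beat the other, ring closure to a 4H-pyrazole.

H5 leaves C5 and goes to C2: H5-C5 breaks and H5-C2 forms. In the drawn product, C5 is a methylene end, C5-C3 rises to a double bond, C1-N4 rises to a double bond and C3-C1 drops to a single bond. N9 is double-bonded to C2, and the two nitrogens are joined by a single bond. The drawn product carries neither of the formal charges of the reactant.

Following H5 along the path calls for two conventions. What follows is electronic energy at B3LYP-D3(BJ)/def2-SVP in the gas phase, with each barrier counted from the minimum at the reactant end of the path, wherever nothing else is named. The charges are IAO charges and the bond orders are of Wiberg's kind, in the IAO basis. The bonds to look at are H5-C2 and H5-C5. The point at 3% of the stretch of the path in which the bonds change has an electronic energy at B3LYP-D3(BJ)/def2-SVP in the gas phase of 9.0 kcal/mol above the minimum at the reactant end of the path, with 1.98 Å for H5-C2 (bond order 0.05), 1.11 Å for H5-C5 (0.89).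

Where does the transition state lie? The transition state comes at 52% of the stretch of the path in which the bonds change. The path runs in one stage.

How far have the bond changes come there? Judged by how far the bond changes have come at the transition state, 47% on average (under 40% early, over 60% late), the transition state is central; the per cent of the stretch says where it lies on the way, which is another measure.

How high does the transition state stand? The climb comes out as a 19.1 kcal/mol barrier at B3LYP-D3(BJ)/def2-SVP in the gas phase, in electronic energy, above the minimum at the reactant end of the path. Beside it stands a 21.3 kcal/mol barrier at ωB97M-V/def2-TZVP//B3LYP-D3(BJ)/def2-SVP in the gas phase, in electronic energy, above the minimum at the reactant end of the path.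

On the product side of the transition state, H5-C2 and H5-C5 come up again. The point at 77% of the stretch of the path in which the bonds change has an electronic energy at B3LYP-D3(BJ)/def2-SVP in the gas phase of 10.0 kcal/mol above the minimum at the reactant end of the path, with 1.12 Å for H5-C2 (bond order 0.80), 1.77 Å for H5-C5 (0.11).

The point at 77% of that stretch is not the path's end: its energy stands 33.8 kcal/mol above the minimum at the product end of the path. The calculation gives a -23.8 kcal/mol reaction energy at B3LYP-D3(BJ)/def2-SVP in the gas phase, in electronic energy, between the minima at the two ends of the path. This step's reaction energy is better taken from ωB97M-V/def2-TZVP, which on the same geometries gives -31.0 kcal/mol.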